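Which bonds, named by their atom labels, have to break and which have to change their order in the step `COC(=O)[C@@H]1[C@@H]([N+](=O)[O-])[C@:4]2(C)[N:2]=[CH:8][C@H:5]1[N:1]=[N:6]2>>COC(=O)[C@@H]1[C@@H]([N+](=O)[O-])[C:4](C)=[N:2][CH:8]=[CH:5]1.[N:1]#[N:6]`? As drawn, from left to right, this step is a retro-Diels-Alder loss of dinitrogen from the bicyclic adduct of an azine and an alkene. Two bonds break, C4-N6 and N1-C5, and no pair of atoms that stands apart on the left is joined on the right. The reactant is a bicycle with C4 and C5 as its bridgeheads. Three bridges of two atoms each join them: N6 and N1, linked by a double bond; N2 and C8, linked by a double bond; and two saturated carbons, one bearing the nitro group and one bearing the methyl ester group. The nitro-bearing carbon is bonded to C4, and the ester-bearing carbon is bonded to C5. C4 carries a methyl group beside its bonds to N6, N2 and the nitro-bearing carbon. C5 carries a hydrogen beside its bonds to N1, C8 and the ester-bearing carbon. C8 carries one hydrogen, and N2 carries no substituent. On the right stand two molecules. One is dinitrogen, formed from N1 and N6, and the N1-N6 bond rises to a triple bond. The other is the six-membered ring left by the two remaining bridges, with N2 as its one nitrogen and five carbons. In this ring, C4-N2 rises to a double bond, C5-C8 rises to a double bond, and C8-N2 drops to a single bond. C4 and C5 are drawn as stereocentres on the left and are doubly bonded ring atoms on the right. One set of geometries, optimised at B3LYP-D3(BJ)/def2-SVP, serves both levels; a reaction energy is the difference between the separate, relaxed molecules of the two sides; all energies are electronic energies in the gas phase. This step's reaction energy reads -34.1 kcal/mol at B3LYP-D3(BJ)/def2-SVP and -36.1 kcal/mol at ωB97M-V/def2-TZVP; that is a shift of -2.0 kcal/mol. In this class, with 538 steps counted, the shift has a median of -3.1 kcal/mol, eight of ten from -3.6 kcal/mol to -2.4 kcal/mol; this step, one of those counted, lies over that span. For a further step in this class, the class's rule gives its reaction energy at ωB97M-V/def2-TZVP as the one at B3LYP-D3(BJ)/def2-SVP less 3.1 kcal/mol, usually to within 0.7 kcal/mol (how far the span above reaches from its median); the margin is on the shift between the two levels alone, not on how accurate either level is. This step by the rule: -34.1 kcal/mol less 3.1 kcal/mol comes to -37.2 kcal/mol; the value computed at ωB97M-V/def2-TZVP is -36.1 kcal/mol, 1.1 kcal/mol away, outside the margin.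

How often such an estimate holds was counted on some computed cases of the class; for further cases it may hold less often.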